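In `C/[C:10]([CH3:2])=[C:5](\C)[N-:3][N+:6]#[C:4]c1ccc(C#N)cc1>>C[C:10](=[CH2:2])/[C:5](C)=[N:3]\[N:6]=[CH:4]\c1ccc(C#N)cc1`, the bond H2-C2 has to break and the bond H2-C4 has to form. C2 is a methyl carbon on C10, and C10 stands in a double bond to C5. C5 carries a methyl group of its own and N3. N3 bears the formal negative charge, and its neighbour N6 bears the formal positive charge and sits in a triple bond to C4, which holds an aryl ring with a cyano group. H2 therefore has to pass from one end of the chain C2, C10, C5, N3, N6, C4 to the other. In the same step, C2-C10 rises to a double bond, C10-C5 drops to a single bond, C5-N3 rises to a double bond and N6-C4 drops to a double bond. The formal charges on N3 and N6 are lost, and the other methyl group on C10 and the one on C5 stay as drawn. The step drawn here, read from left to right, is a [1,6] shift of hydrogen from a methyl group, cis to the dipole on the far carbon of the vinyl group, to the nitrile carbon of an N-vinyl nitrile imine, giving an azine. This shift is one of two rival steps of this nitrile imine, and this calculation does not show it to beat the other, ring closure to a 4H-pyrazole.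

How high does the saddle point of this shift lie? Does that height move when the level of theory changes on fixed structures, and does it move when a continuum medium surrounds the molecule? One saddle point can carry several correct numbers, so the convention has to be fixed at the outset. In what comes next, unless the sentence names something else, read every energy as electronic energy at ωB97M-V/def2-TZVP on geometries from B3LYP-D3(BJ)/def2-SVP in the gas phase and every barrier as measured from the reactant at its lowest located minimum. On that footing, the shift of H2 has a barrier of 23.4 kcal/mol above the reactant at its lowest located minimum, in electronic energy at ωB97M-V/def2-TZVP//B3LYP-D3(BJ)/def2-SVP in the gas phase.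

Now the level of theory is varied: level after level on the same structures (the saddle point and the minima on both sides, from B3LYP-D3(BJ)/def2-SVP), the barrier in electronic energy above the reactant at its lowest located minimum in the gas phase reads 24.0 kcal/mol at B3LYP-D3(BJ)/def2-SVP, 25.3 kcal/mol at B3LYP/6-31G(d), 24.3 kcal/mol at B3LYP-D3(BJ)/def2-TZVP, 25.5 kcal/mol at M06-2X/6-311+G(d,p) and 23.4 kcal/mol at ωB97M-V/def2-TZVP. Each of these values can also be set against the level that supplied the structures. In the first comparison, with B3LYP-D3(BJ)/def2-SVP as the reference, B3LYP/6-31G(d)//B3LYP-D3(BJ)/def2-SVP gives a barrier, counted from the reactant at its lowest located minimum, that is 1.3 kcal/mol higher, in electronic energy in the gas phase. In the second, with B3LYP-D3(BJ)/def2-SVP as the reference, B3LYP-D3(BJ)/def2-TZVP//B3LYP-D3(BJ)/def2-SVP moves the barrier, counted from the reactant at its lowest located minimum, by no more than 0.3 kcal/mol, in electronic energy in the gas phase: the two values count as about the same. In the third, with B3LYP-D3(BJ)/def2-SVP as the reference, M06-2X/6-311+G(d,p)//B3LYP-D3(BJ)/def2-SVP gives a barrier, counted from the reactant at its lowest located minimum, that is 1.5 kcal/mol higher, in electronic energy in the gas phase.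

The continuum media come last, two solvents with two models each. Going from the gas phase to a conductor-like polarizable continuum model of acetonitrile at B3LYP-D3(BJ)/def2-SVP, in electronic energy, moves the barrier, counted from the reactant at its lowest located minimum, by 0.1 kcal/mol: the two values count as about the same. For the second model of that solvent, going from the gas phase to the SMD (solvation model based on density) continuum model of acetonitrile at B3LYP-D3(BJ)/def2-SVP, in electronic energy, moves the barrier, counted from the reactant at its lowest located minimum, by 0.3 kcal/mol: the two values count as about the same. In the other solvent, going from the gas phase to a conductor-like polarizable continuum model of toluene at B3LYP-D3(BJ)/def2-SVP, in electronic energy, moves the barrier, counted from the reactant at its lowest located minimum, by 0.1 kcal/mol: the two values count as about the same. For its second model, going from the gas phase to the SMD (solvation model based on density) continuum model of toluene at B3LYP-D3(BJ)/def2-SVP, in electronic energy, moves the barrier, counted from the reactant at its lowest located minimum, by 0.6 kcal/mol: the two values count as about the same.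

Where does the step lead? H2 ends on C4, and the chain has become the neutral azine `[CH2:2]=[C:10](C)/[C:5](C)=[N:3]\[N:6]=[CH:4]\c1ccc(C#N)cc1`, with a terminal methylene at C2. The shift has a reaction energy of -32.8 kcal/mol between the minima at the two ends of the path, in electronic energy at ωB97M-V/def2-TZVP//B3LYP-D3(BJ)/def2-SVP in the gas phase. The shift shows a reaction energy of -25.0 kcal/mol between the minima at the two ends of the path, in electronic energy at B3LYP-D3(BJ)/def2-SVP in the gas phase.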